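`c1ccc([C:8]#[N+:4][CH2-:7])cc1.FC(F)(F)OC[C:9]#[CH:3]>>FC(F)(F)OC[C:9]1=[CH:3][CH2:7][N:4]=[C:8]1c1ccccc1`

`c1ccc([C:8]#[N+:4][CH2-:7])cc1.FC(F)(F)C[C:9]#[CH:3]>>FC(F)(F)C[C:9]1=[CH:3][CH2:7][N:4]=[C:8]1c1ccccc1`

Each of the two reactions drawn here, read from left to right, is a 1,3-dipolar cycloaddition of a nitrile ylide to an alkyne.

The single change between the two structures lies in the group carried by the methylene carbon of the alkyne's side chain: a trifluoromethoxy group in the trifluoromethoxy member, a trifluoromethyl group in the trifluoromethyl member. The nitrile ylide is the same molecule in both members. A benzene ring stands on C8, C8 is triple-bonded to N4, and N4 is bonded to the methylene end C7; as drawn, N4 carries the positive formal charge and C7 the negative one. The alkyne partner is terminal: C3 carries a hydrogen atom, and C9 carries the side chain.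

In both members two bonds form. C8-C9 joins the carbon bearing the benzene ring to the inner alkyne carbon, and C7-C3 joins the methylene end to the terminal alkyne carbon. No bond breaks as drawn. C9-C3, drawn triple in the alkyne, and C8-N4, drawn triple in the nitrile ylide, are both drawn double in the product.

The changed group stands one atom removed from C9: it is attached to the side-chain methylene carbon, and that carbon is bonded to C9. The side chain is drawn alike in alkyne and product.

The product of each reaction is a neutral five-membered ring of four carbon atoms and one nitrogen atom, with two double bonds in the ring. It carries the benzene ring and the side chain on adjacent ring carbons.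

The kind of energy and the medium stay the same throughout: electronic energy, in the gas phase; the zero of both barriers is the separated molecules; at 1.0 kcal/mol or less a gap counts as too close to call; the geometries come from B3LYP-D3(BJ)/def2-SVP for both levels.

At M06-2X/def2-TZVP, the trifluoromethoxy member has a barrier of 5.1 kcal/mol and the trifluoromethyl member one of 7.4 kcal/mol: the trifluoromethoxy member has the lower barrier, by 2.3 kcal/mol.

At ωB97M-V/def2-TZVP one finds a barrier of 4.5 kcal/mol for the trifluoromethoxy member and of 6.8 kcal/mol for the trifluoromethyl member; the gap is 2.3 kcal/mol, and the lower barrier is the trifluoromethoxy member's.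

From M06-2X/def2-TZVP to ωB97M-V/def2-TZVP the trifluoromethoxy member's barrier moves by -0.6 kcal/mol and the trifluoromethyl member's by -0.6 kcal/mol; the gap, the trifluoromethyl member's barrier less the trifluoromethoxy member's, stays at +2.3 kcal/mol: unchanged to the tenth.

Across 173 counted pairs of 185 reactions in this class, barriers move by 0.4 kcal/mol in the median, gaps by 0.2 kcal/mol, each taken without its sign; in eight of ten pairs the gap moves by 0.3 kcal/mol at most; of the 101 pairs whose gap is called at M06-2X/def2-TZVP, the order at ωB97M-V/def2-TZVP is the same in 97, the reverse in none and too close to call in 4; this pair is one of those counted.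

If a further pair of this class is in question, the gap at ωB97M-V/def2-TZVP is usually found within 0.3 kcal/mol of the gap at M06-2X/def2-TZVP; a single barrier is another matter: its median move, 0.4 kcal/mol, is at least twice the gap's, 0.2 kcal/mol; how true either level is lies outside these numbers.

This pair's own move of the gap, 0.0 kcal/mol, lies within the 0.3 kcal/mol that covers eight cases of ten; the pair's order holds: the trifluoromethoxy member has the lower barrier at M06-2X/def2-TZVP and at ωB97M-V/def2-TZVP.

How often such an estimate holds was counted on some computed cases of the class; for further cases it may hold less often.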